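Take the molecule `CC/[CH:2]=[N+:6](/C)[O-:4]`. Its carbon C2 carries an ethyl group and one hydrogen and is double-bonded to N6. N6 bears a methyl group and a formal positive charge, and it is joined to O4, which carries the formal negative charge. The molecule is a nitrone, and its reacting ends are C2 and O4, with N6 between them. The other molecule, `COCC[C:9]#[CH:1]`, is a terminal alkyne. Its triple bond joins C1, which bears only hydrogen, to C9, which bears a methoxyethyl chain. The ether oxygen of that chain stands two carbons away from C9.

Which ends can meet? Each molecule offers two ends, and there are two ways to pair them. In one, C2 bonds to C1 and O4 bonds to C9, which puts the chain on the ring carbon next to oxygen: `CC/[CH:2]=[N+:6](/C)[O-:4].COCC[C:9]#[CH:1]>>CC[C@H:2]1[N:6](C)[O:4][C:9](CCOC)=[CH:1]1`. This is the substituted carbon at oxygen path, and its product is `CC[C@@H:2]1[CH:1]=[C:9](CCOC)[O:4][N:6]1C`. In the other, C2 bonds to C9 and O4 bonds to C1, which puts the chain on the ring carbon next to C2: `CC/[CH:2]=[N+:6](/C)[O-:4].COCC[C:9]#[CH:1]>>CC[C@H:2]1[N:6](C)[O:4][CH:1]=[C:9]1CCOC`. This is the substituted carbon at carbon path, and its product is `CC[C@@H:2]1[C:9](CCOC)=[CH:1][O:4][N:6]1C`. Either way two bonds form, C2-N6 drops to a single bond, and a five-membered ring closes that holds N6, O4 and one carbon-carbon double bond.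

What might separate the two paths? The forecaster reasoned that joining C2 to C9 would bring the two substituted ends together on neighbouring ring positions. It reasoned that this pairing would carry a real penalty. The forecaster thought that the alkyne would be an ordinary partner with no conjugating group to activate it. The forecaster reasoned that the occupied orbital of the alkyne would have its largest lobe on C1 and that the empty orbital of the nitrone would have its largest lobe on C2. Matching these lobes should favour forming C2-C1 and O4-C9. The forecaster expected that the substituted carbon at oxygen path would have the lower barrier, and that the margin would be moderate.

Unless the sentence names something else, read every energy as electronic energy at ωB97M-V/def2-TZVP on geometries from B3LYP-D3(BJ)/def2-SVP in the gas phase and every barrier as measured from the separated molecules. On the order of the two barriers, the blind forecast that the substituted carbon at oxygen path would have the lower barrier holds: the barrier in electronic energy above the separated molecules at ωB97M-V/def2-TZVP//B3LYP-D3(BJ)/def2-SVP in the gas phase on the substituted carbon at oxygen path, 15.4 kcal/mol, is lower than that on the substituted carbon at carbon path, 18.0 kcal/mol. The blind forecast of 2.5 kcal/mol for the gap by which the substituted carbon at oxygen path would lie below the other, both barriers taken in electronic energy above the separated molecules at ωB97M-V/def2-TZVP//B3LYP-D3(BJ)/def2-SVP in the gas phase, came out 0.1 kcal/mol too small, which counts as a hit.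

Next come the transition states, where the reacting atoms form a ring of five atoms on both paths. By bond order is meant the Wiberg bond order in the IAO basis, at B3LYP-D3(BJ)/def2-SVP. How far have the new bonds come there? The calculation finds 2.18 Å for C2-C1 and 2.18 Å for O4-C9 at the transition state of the substituted carbon at oxygen path. C2-C1 has covered 34% of the way to its product bond order, and O4-C9 has covered 27% of the way to its product bond order.

The optimised structure on the rival path has 2.21 Å for C2-C9 and 2.10 Å for O4-C1 at the transition state of the substituted carbon at carbon path. C2-C9 has covered 33% of the way to its product bond order, and O4-C1 has covered 29% of the way to its product bond order. C2-C9 and O4-C1 are about equally far along at the transition state of the substituted carbon at carbon path.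

With barriers and structures in hand, the two paths can be set side by side. The barrier in electronic energy above the separated molecules at ωB97M-V/def2-TZVP//B3LYP-D3(BJ)/def2-SVP in the gas phase of the substituted carbon at oxygen path lies 2.6 kcal/mol below that of the substituted carbon at carbon path. The substituted carbon at oxygen path is favoured over the substituted carbon at carbon path, of the paths computed.

Where do the transition states stand on the way from reactants to products? The transition state is early in both paths.

What about the two products? Turning to them, the reaction energy in electronic energy between the separate, relaxed molecules of the two sides at ωB97M-V/def2-TZVP//B3LYP-D3(BJ)/def2-SVP in the gas phase on the substituted carbon at oxygen path, -49.8 kcal/mol, is lower than that on the substituted carbon at carbon path, -47.2 kcal/mol.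

One further comparison concerns the barriers themselves: the barrier in electronic energy above the separated molecules at B3LYP-D3(BJ)/def2-SVP in the gas phase on the substituted carbon at oxygen path, 10.3 kcal/mol, is lower than that on the substituted carbon at carbon path, 12.7 kcal/mol.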